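What can be read off the drawing before any number is asked for? The reactant `CO[C:4]12[NH:6][C:5]1(N)[C:7]2(C)C` is built from two three-membered rings that share the bond between C4 and C5. N6, which bears a hydrogen, bridges these two carbons on one side, and C7, which bears two methyl groups, bridges them on the other. C4 carries a methoxy group and C5 carries an amino group. The product `[H]/[N:6]=[C:4](\OC)[C:5](N)=[C:7](C)C` is an open chain.

Which bonds have to change? C4-C7 breaks and C5-N6 breaks. The bond between C4 and C5 is drawn single on both sides. C4-N6 rises to a double bond, and C5-C7 rises to a double bond. The four reacting atoms form a ring of four.

What would one say about the saddle point from the drawing alone? The forecaster reasoned that positive character would build at C5 as its bond to nitrogen stretched, and that the amino group would stabilise it. It reasoned that N6 would take up the emerging lone pair with ease. The forecaster thought the carbon-carbon bond to the dimethyl carbon less polarisable, and it thought that a developing charge on C7 would be less well borne. It therefore expected the carbon-nitrogen bond to be the further along of the two. For the barrier, the forecaster argued that the opening of two fused small rings and a conjugated product should help, and that the two groups on C4 and C5 should stabilise charge separation at the saddle point.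

How long are the two breaking bonds at the saddle point? The calculation gives 1.72 Å for C4-C7 and 2.23 Å for C5-N6 at the transition state. On the carbon-carbon distance: the forecast of 1.85 Å for C4-C7 is 0.13 Å longer than the calculated value and counts as a hit. On the carbon-nitrogen distance: the forecast of 2.05 Å for C5-N6 is 0.18 Å shorter than the calculated value.

A length alone does not say how far a bond has changed, and a second measure has to be defined: by bond order is meant the Wiberg bond order in the IAO basis, by charge the IAO charge, at B3LYP-D3(BJ)/def2-SVP on the data set's geometries. On that measure, the bond order of C4-C7 at the transition state, 0.69, is larger than that of C5-N6, 0.32. What share of its change has each bond made? The calculation finds that C4-C7 has made 25% of its change in bond order at the transition state, and that C5-N6 has made 67% of its change in bond order. On the two breaking bonds compared: the blind forecast that C5-N6 would be further along than C4-C7 at the transition state holds: at the transition state, C5-N6 is further along than C4-C7. And the two bonds that gain double-bond character in the drawing? The calculation gives C4-N6 with a bond order of 1.24 at the transition state and C5-C7 with a bond order of 1.04.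

Is charge separated across the ring of four? The calculation gives C5 with a charge of 0.20 e and N6 with a charge of -0.64 e. On the carbon side it gives C4 with a charge of 0.28 e and C7 with a charge of -0.04 e.

Where between the two sides does this picture stand? Averaged, the two breaking bonds have made 46% of their change in bond order on average, and the saddle point is central.

Only now the energies, and a convention is needed for them: barriers are counted from the reactant as the data set optimised it on its own; unless something else is named they are given in electronic energy, in the gas phase, at B3LYP-D3/TZVP. The RGD1 data set gives the energies, at B3LYP-D3/TZVP; ours, on the set's geometries, are the bond orders and charges, at B3LYP-D3(BJ)/def2-SVP; the set assigned the saddle point to this reaction with a trained classifier, and it reports no path followed from it at a DFT level. The data set lists this step in the opposite direction: the side told here as the reactant is the one that it lists as the product, and the barrier told here is counted from the data set's own energies of the saddle point and of that side.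

How high is the barrier? The calculation gives a barrier in electronic energy at B3LYP-D3/TZVP in the gas phase (above the reactant as the data set optimised it on its own) that comes to 14.0 kcal/mol. On this height: the blind forecast of 24.0 kcal/mol for the barrier in electronic energy at B3LYP-D3/TZVP in the gas phase (above the reactant as the data set optimised it on its own) lies 10.0 kcal/mol over the calculated value.

How do the two sides compare? The calculation gives a reaction energy of -66.2 kcal/mol in electronic energy at B3LYP-D3/TZVP in the gas phase (between the molecules of the two sides, each as the data set optimised it on its own). What does the way back cost? The calculation gives an 80.1 kcal/mol reverse barrier in electronic energy at B3LYP-D3/TZVP in the gas phase (above the product as the data set optimised it on its own).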